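Start with the groups in `N#Cc1cccc([C:2](=[CH2:6])[N-:8][N+:9]#[C:4]c2ccccc2)c1>>N#Cc1cccc([C:2]2=[N:8][N:9]=[C:4](c3ccccc3)[CH2:6]2)c1`. C4 carries a plain phenyl ring. C2 carries a second phenyl ring, this one with a cyano group in the meta position, and it holds the methylene end, C6, by a double bond. C6 has two hydrogens and no other group. Next to C2 stands N8, which bears the formal negative charge, and next to N8 stands N9, which bears the formal positive charge. N9 is tied to C4 by a triple bond. As a synthetic chemist I read the reactant as a neutral open chain of five atoms, running C6, C2, N8, N9, C4, with a carbon at each end and the two charged nitrogens in the middle. The reaction closes this chain at its ends, where the C4-C6 bond forms. In the same step C2-C6 drops to a single bond, N8-C2 rises to a double bond, and C4-N9 goes from a triple to a double bond, while both formal charges disappear. The product is a neutral molecule with a new ring of five atoms. Its methylene carbon, C6, now links C2 and C4.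

The numbers of 34 reactions of our own computing, each, as drawn, a 1,5-electrocyclisation of an N-vinyl nitrile imine, stand together on a card (a summary in numbers, counted over reactions of one class) of this reaction's class; all of them start from an N-vinyl nitrile imine with phenyl on the nitrile carbon and a group on the vinyl carbon that bears nitrogen. All energies here are electronic, at ωB97M-V/def2-TZVP//B3LYP-D3(BJ)/def2-SVP in the gas phase, and a barrier is measured from the minimum at the reactant end of the path. The barriers on the card centre on a median of 13.3 kcal/mol and, for eight of ten, stay between 11.8 kcal/mol and 14.4 kcal/mol. On its own members, one left out at a time, the card's estimate errs by 0.8 kcal/mol on the mean and stays within two kcal/mol for 91% of them. The other members' median gives this reaction 13.3 kcal/mol. For this reaction the calculation gives a barrier of 13.3 kcal/mol. Among the card's barriers this one lies inside the span that holds eight of ten. Estimate and calculation agree to the tenth, where the card's mean error is 0.8 kcal/mol. At the saddle point, C4-C6 measures 2.39 Å to 2.45 Å in eight of ten of the card's reactions, 2.42 Å by the card's estimate and 2.41 Å in the calculation.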